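Let us begin with what sits on the reacting atoms in `c1cc([C:7]#[CH:3])co1.C1CO[BH:1]O1>>c1cc(/[CH:7]=[CH:3]/[B:1]2OCCO2)co1`. C7 carries the furan ring, C3 carries a hydrogen, and a triple bond joins the two carbons. The borane has a five-membered ring of one boron, two oxygen and two carbon atoms. Its boron, B1, is bonded to both oxygen atoms and carries H1. Reading across the arrow, C3-B1 forms, C7-H1 forms and B1-H1 breaks. The step drawn here, read from left to right, is a hydroboration of an alkyne by a free monomeric borane, boron and hydrogen adding to one side over four centres.

What should this step cost? From the structures one would expect the boron to decide the matter. The forecaster reasoned that the lone pairs of both oxygen atoms would feed the empty boron orbital and make the boron a weak Lewis acid. It reasoned that such a boron should engage the triple bond less readily, which should raise the barrier. The forecaster judged that the furan ring should trim that barrier slightly. For the reaction energy the forecaster argued that giving up a carbon-carbon pi bond and a boron-hydrogen bond for two new sigma bonds should run downhill. It thought that the oxygen-stabilised boron-hydrogen bond should temper that release.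

Before any number goes on the board we fix the convention: energies are given in electronic energy at ωB97M-V/def2-TZVP//B3LYP-D3(BJ)/def2-SVP in the gas phase, unless something else is named, and a barrier is counted from the separated molecules. The calculation gives a 35.3 kcal/mol barrier in electronic energy above the separated molecules at ωB97M-V/def2-TZVP//B3LYP-D3(BJ)/def2-SVP in the gas phase. The blind forecast of 29.0 kcal/mol for the barrier in electronic energy above the separated molecules at ωB97M-V/def2-TZVP//B3LYP-D3(BJ)/def2-SVP in the gas phase was 6.3 kcal/mol too low.

Now we walk through the kinds of energy, starting from that bare electronic value. Zero-point energy brings us to a 35.1 kcal/mol barrier in electronic energy with zero-point energy above the separated molecules at ωB97M-V/def2-TZVP//B3LYP-D3(BJ)/def2-SVP in the gas phase. Enthalpy gives a 34.7 kcal/mol barrier in enthalpy above the separated molecules at ωB97M-V/def2-TZVP//B3LYP-D3(BJ)/def2-SVP in the gas phase. In free energy the harmonic treatment yields a 47.1 kcal/mol barrier in free energy (harmonic, 1 atm) above the separated molecules at ωB97M-V/def2-TZVP//B3LYP-D3(BJ)/def2-SVP in the gas phase. Going from electronic energy to free energy (harmonic, 1 atm) at B3LYP-D3(BJ)/def2-SVP in the gas phase raises the barrier, counted from the separated molecules, by 11.8 kcal/mol. With the low modes handled another way we write a 47.8 kcal/mol barrier in free energy (low modes after Grimme, 1 atm) above the separated molecules at ωB97M-V/def2-TZVP//B3LYP-D3(BJ)/def2-SVP in the gas phase.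

The standard state says how much of each species stands in a given volume when a free energy is quoted: a fixed pressure for a gas, a fixed molar concentration for dissolved molecules. That change of footing gives a 45.2 kcal/mol barrier in free energy (harmonic, 1 M) above the separated molecules at ωB97M-V/def2-TZVP//B3LYP-D3(BJ)/def2-SVP in the gas phase. The same change on the low-mode treatment gives a 45.9 kcal/mol barrier in free energy (low modes after Grimme, 1 M) above the separated molecules at ωB97M-V/def2-TZVP//B3LYP-D3(BJ)/def2-SVP in the gas phase.

Now we keep the geometries and change the level of theory. On the geometries optimised at B3LYP-D3(BJ)/def2-SVP, the saddle point's and those of the minima on both sides, the barrier in electronic energy above the separated molecules in the gas phase comes to 33.3 kcal/mol at B3LYP-D3(BJ)/def2-SVP, 40.4 kcal/mol at B3LYP/6-31G(d), 38.1 kcal/mol at B3LYP-D3(BJ)/def2-TZVP, 36.0 kcal/mol at M06-2X/def2-TZVP and 35.3 kcal/mol at ωB97M-V/def2-TZVP. We go along that row and set the entries one at a time beside the level of the geometry. Set against B3LYP-D3(BJ)/def2-SVP, B3LYP/6-31G(d)//B3LYP-D3(BJ)/def2-SVP raises the barrier, counted from the separated molecules, by 7.1 kcal/mol, both in electronic energy in the gas phase. Set against B3LYP-D3(BJ)/def2-SVP, B3LYP-D3(BJ)/def2-TZVP//B3LYP-D3(BJ)/def2-SVP raises the barrier, counted from the separated molecules, by 4.8 kcal/mol, both in electronic energy in the gas phase. Set against B3LYP-D3(BJ)/def2-SVP, M06-2X/def2-TZVP//B3LYP-D3(BJ)/def2-SVP raises the barrier, counted from the separated molecules, by 2.7 kcal/mol, both in electronic energy in the gas phase.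

Last we bring in continuum solvent. Going from the gas phase to a conductor-like polarizable continuum model of acetonitrile at B3LYP-D3(BJ)/def2-SVP, in electronic energy, moves the barrier, counted from the separated molecules, by 0.7 kcal/mol, which counts as about the same, and going from the gas phase to the SMD (solvation model based on density) continuum model of acetonitrile at B3LYP-D3(BJ)/def2-SVP, in electronic energy, moves the barrier, counted from the separated molecules, by 0.5 kcal/mol, which counts as about the same. Similarly, going from the gas phase to a conductor-like polarizable continuum model of toluene at B3LYP-D3(BJ)/def2-SVP, in electronic energy, moves the barrier, counted from the separated molecules, by 0.4 kcal/mol, which counts as about the same, and going from the gas phase to the SMD (solvation model based on density) continuum model of toluene at B3LYP-D3(BJ)/def2-SVP, in electronic energy, moves the barrier, counted from the separated molecules, by 0.4 kcal/mol, which counts as about the same.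

Where does the step lead? We arrive at a reaction energy of -45.7 kcal/mol in electronic energy between the minima at the two ends of the path at ωB97M-V/def2-TZVP//B3LYP-D3(BJ)/def2-SVP in the gas phase. We also record a reaction energy of -47.6 kcal/mol in electronic energy between the minima at the two ends of the path at B3LYP-D3(BJ)/def2-SVP in the gas phase. We finish with a reaction energy of -51.1 kcal/mol in electronic energy between the separate, relaxed molecules of the two sides at ωB97M-V/def2-TZVP//B3LYP-D3(BJ)/def2-SVP in the gas phase. The blind forecast of -33.0 kcal/mol for the reaction energy in electronic energy between the separate, relaxed molecules of the two sides at ωB97M-V/def2-TZVP//B3LYP-D3(BJ)/def2-SVP in the gas phase was 18.1 kcal/mol too high.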